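Look at the four-membered ring of `C[C:9]1=[CH:6][C:8](=O)[C@:2]1(C)c1ccoc1` and at what each of its carbons carries. C2 is a quaternary carbon: it bears a methyl group and a furan ring, attached through a furan carbon that has no bond to the furan oxygen, and within the ring it is bonded to C8 and C9. It is also the one stereocentre as drawn. On one side of it stands C8, the carbonyl carbon with its oxygen; on the other stands C9, which bears the second methyl group. C6 carries a single hydrogen and links C8 to C9, by a single bond to C8 and a double bond to C9. The reaction as drawn is `C[C:9]1=[CH:6][C:8](=O)[C@:2]1(C)c1ccoc1>>C/[C:9]([CH:6]=[C:8]=O)=[C:2](\C)c1ccoc1`. The step drawn here, read from left to right, is an electrocyclic ring opening of a cyclobutenone to a vinylketene.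

Which bond goes? C8-C2 breaks, and the four-membered ring is open. What happens to the other ring bonds? C8-C6 rises to a double bond, C9-C2 rises to a double bond, and C6-C9 drops to a single bond. The furan ring and both methyl groups keep their bonds to the carbons that bear them.

What is new in `C/[C:9]([CH:6]=[C:8]=O)=[C:2](\C)c1ccoc1`? C8 now has a double bond to C6 and a double bond to its oxygen, which makes the ketene end of an open chain. C9 and C2 are joined by a double bond: C9 bears a methyl group and the ketene arm through C6, and C2 bears a methyl group and the furan ring. As drawn, the two methyl groups stand on the same side of that double bond, and C2 is no longer a stereocentre.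

Gas phase, electronic energies, barriers from the minimum at the reactant end of the path; the geometries come from B3LYP-D3(BJ)/def2-SVP. Between M06-2X/def2-TZVP and ωB97M-V/def2-TZVP this step's barrier moves by +0.8 kcal/mol: from 30.4 kcal/mol to 31.2 kcal/mol. The 95 steps of its class computed alike show +1.0 kcal/mol in the median for that change, eight of ten between +0.6 kcal/mol and +1.5 kcal/mol: this step lies inside that span. For a next step of this class computed alike: add the class's median to the barrier at M06-2X/def2-TZVP and allow for 0.5 kcal/mol: in eight of ten or more of these steps the sum lay that near the barrier at ωB97M-V/def2-TZVP. On this step itself 30.4 kcal/mol with the median added gives 31.4 kcal/mol, 0.2 kcal/mol from the 31.2 kcal/mol at ωB97M-V/def2-TZVP: within that allowance; without the median added the miss is 0.8 kcal/mol; this step is not among the 95 steps counted.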